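`[CH:1]#[N+:8][O-:6].C/[CH:7]=[N:4]/c1ccccc1`

Five atoms, C1, N8, O6, C7 and N4, make up the ring in which the bonds change, and the reaction as drawn is `[CH:1]#[N+:8][O-:6].C/[CH:7]=[N:4]/c1ccccc1>>C[C@@H:7]1[O:6][N:8]=[CH:1][N:4]1c1ccccc1`. As drawn, from left to right, this step is a 1,3-dipolar cycloaddition of a nitrile oxide to an imine. On the left stands the parent nitrile oxide, `[CH:1]#[N+:8][O-:6]`. Its C1 bears a single hydrogen and no carbon group, and a triple bond joins C1 to N8. N8 carries a positive formal charge and O6 a negative one. Its partner is the imine `C/[CH:7]=[N:4]/c1ccccc1`, in which a double bond joins C7 to N4. A methyl group and a hydrogen sit on C7, and a phenyl group sits on N4. On the right stands one neutral molecule, `C[C@@H:7]1[O:6][N:8]=[CH:1][N:4]1c1ccccc1`, a five-membered ring made of one oxygen, two nitrogens and two carbons. Two new bonds tie the partners to each other. C1-N4 forms between the carbon end of the nitrile oxide and the imine nitrogen. O6-C7 forms between the oxygen end of the nitrile oxide and the imine carbon. N4-C7 drops to a single bond. C1-N8 drops to a double bond, the one double bond of the ring. The formal charges on N8 and O6 are gone from the drawing. C7 is now a stereocentre, drawn as a single configuration. The level is B3LYP-D3(BJ)/def2-SVP in the gas phase, for geometries and harmonic frequencies too; the two reaction energies told here are taken between the separate, relaxed molecules of the two sides, as the product side's energy less the reactant side's; throughout this class two molecules become one; each species counts as an ideal gas at 1 atm, 298.15 K. The electronic reaction energy of this step, -41.1 kcal/mol, becomes -24.3 kcal/mol in free energy: the correction amounts to +16.8 kcal/mol. Two molecules end as one, so free motion has turned into vibration: the entropy term alone comes to +13.2 kcal/mol; zero-point energy and thermal enthalpy make up the other +3.6 kcal/mol of the correction. Class aside, over 22,021 computed steps in which two molecules become one, none larger than 28 non-hydrogen atoms, +18.1 kcal/mol is the median correction, and from +16.1 kcal/mol to +19.7 kcal/mol lie four in five; where no class is known, add 18.1 kcal/mol to the electronic reaction energy and keep a margin of 2.0 kcal/mol. That margin comes from the classes counted, most of them cycloadditions, and does not hold for every class: many steps that join two molecules add only about 15 kcal/mol. In this class by itself 74 steps are counted: a median correction of +17.5 kcal/mol, with four in five from +16.3 kcal/mol to +18.8 kcal/mol; the step told here stands inside that range. For a further step of the class: add 17.5 kcal/mol to its electronic reaction energy to obtain the one in free energy; margin 1.3 kcal/mol, that range's farthest reach from its median; such a margin covers the correction alone and says nothing of how accurate either reaction energy is. For this step the count of molecules alone leads to -23.0 kcal/mol, the calculation to -24.3 kcal/mol: a gap of 1.3 kcal/mol, inside the count's margin of 2.0 kcal/mol. With the class's median instead, -41.1 kcal/mol plus 17.5 kcal/mol makes -23.6 kcal/mol, 0.7 kcal/mol away from the computed -24.3 kcal/mol, inside the class's margin of 1.3 kcal/mol; the nearer estimate is the class's.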